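The forecaster could see the two drawn molecules, the list of bonds that change, and the name of the method. It could see no energy, no length and no bond order from the calculation.

What do the structures say? Partner A is `[H]/N=[C:8](\NO)[C:5](C)=O`, which bears C5 and C8, and partner B is `[CH2:3]=[NH:7]`, which bears C3 and N7. In partner A an acetyl group sits on an amidoxime carbon through C5-C8. In the product `[H]/N=[C:8](/[CH2:3][NH:7][C:5](C)=O)NO` the methylene and the nitrogen of partner B stand between these two carbons. C5-C8 breaks, while C3-C8 forms and N7-C5 forms. The reacting atoms make a ring of four atoms at the transition state.

Which new bond would be the tighter one? The forecaster reasoned that the carbonyl group makes C5 electrophilic, so that the lone pair on N7 should engage it first. It thought that C8 would take up negative charge as its old bond loosens, and, mistakenly, that this charge would be spread over the neighbouring imine nitrogen, though a lone pair on C8 would lie in the plane of the imine, out of conjugation with its π bond. On that premise the forecaster pictured C8 as a stabilised carbanion that would only then reach for C3. The bond from nitrogen to the acyl carbon was expected to be clearly the shorter of the two new contacts at the saddle point, and the carbon-carbon contact was expected to be still long.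

Where on the path would the saddle point lie? The forecaster expected the breaking bond to be stretched beyond its normal length. It reasoned that the reorganisation of the bonds would then stand near its midpoint, so that the transition state should be central.

How high would the barrier be? The forecaster argued that cutting a carbon-carbon single bond in a four-membered array, with no intermediate on the way, should be costly. It thought that the electrophilic carbonyl group and the supposedly stabilised carbanion would pay back only part of that cost.

Now the optimised saddle point, beginning with the carbon-carbon contact. It has a C3-C8 distance of 2.22 Å at the transition state, against a C3-C8 distance of 1.52 Å at the product end of the path. On this distance, the blind forecast of 2.15 Å for C3-C8 at the transition state was 0.07 Å too short, which counts as a hit.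

The nitrogen contact is next. The geometry shows an N7-C5 distance of 1.61 Å, and the path ends with an N7-C5 distance of 1.38 Å at the product end of the path. The blind forecast of 1.75 Å for N7-C5 at the transition state was 0.14 Å too long, which counts as a hit.

The old bond is found with a C5-C8 distance of 1.98 Å, starting from a C5-C8 distance of 1.52 Å at the reactant end of the path.

How far have the bonds come? For what comes next, by bond order is meant the Wiberg bond order in the IAO basis, by charge the IAO charge, at B3LYP-D3(BJ)/def2-SVP. In these terms N7-C5 stands at 60% of its change in bond order at the transition state, C5-C8 stands at 52% of its change in bond order, and C3-C8 stands at 25% of its change in bond order. Over the set, on average the three forming and breaking bonds stand at 45% of their change in bond order. As to the place of the saddle point on the path, the blind forecast that the transition state would be central holds: the saddle point is central.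

What does it cost to get there? For the energies, the level is M06-2X/def2-TZVP//B3LYP-D3(BJ)/def2-SVP in the gas phase and the energies are given in electronic energy, unless something else is named; a barrier is counted from the separated molecules. Splitting the climb between the two molecules, the electronic distortion energy of partner A at B3LYP-D3(BJ)/def2-SVP in the gas phase, 56.1 kcal/mol, is larger than that of partner B, 4.9 kcal/mol. Set against this is an electronic interaction energy of -6.3 kcal/mol between the two distorted partners at the transition state at B3LYP-D3(BJ)/def2-SVP in the gas phase. At the level of the geometry the calculation gives a barrier of 54.8 kcal/mol in electronic energy above the separated molecules at B3LYP-D3(BJ)/def2-SVP in the gas phase. The refined energy comes out as a barrier of 59.6 kcal/mol in electronic energy above the separated molecules at M06-2X/def2-TZVP//B3LYP-D3(BJ)/def2-SVP in the gas phase. For the height of the climb, the blind forecast of 36.0 kcal/mol for the barrier in electronic energy above the separated molecules at M06-2X/def2-TZVP//B3LYP-D3(BJ)/def2-SVP in the gas phase was 23.6 kcal/mol too low.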